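`CC[C:8](C)=[C:1]=O.O=[C:7]=[CH:2]Br`

Ethyl and methyl both sit on C8, hydrogen and bromine both sit on C2, and each of those two carbons is doubly bonded to a carbon that holds a doubly bonded oxygen: `CC[C:8](C)=[C:1]=O.O=[C:7]=[CH:2]Br>>CC[C@:8]1(C)[C:1](=O)[C@@H:2](Br)[C:7]1=O`.

The step drawn here, read from left to right, is a [2+2] cycloaddition of two ketenes to a cyclobutane-1,3-dione.

The left-hand molecule is ethyl(methyl)ketene. C8 carries its ethyl and methyl groups and has no hydrogen; a double bond joins it to C1, and C1 bears the oxygen through a second double bond, so C1 has two double bonds and no substituent of its own. The other molecule is bromoketene: C2 carries bromine and one hydrogen, a double bond joins it to C7, and C7 bears the oxygen. Each molecule thus offers one carbon with substituents, C8 or C2, and one carbon with oxygen, C1 or C7. The drawn pairing links unlike ends: C8 binds C7 of the partner, and C2 binds C1. Two bonds form, C8-C7 and C1-C2. C8-C1 drops to a single bond, and C2-C7 drops to a single bond. No atom leaves: every atom of both molecules is there in the product. The new feature of the product is a four-membered carbon ring in the order C8, C1, C2, C7, with a ketone at C1 and at C7, ethyl and methyl on C8, and bromine and hydrogen on C2; the drawing fixes the configuration at C8 and at C2.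

B3LYP-D3(BJ)/def2-SVP, gas phase, for energies, geometries and harmonic frequencies alike; in this class two molecules meet at the saddle point, and both barriers count from the separated molecules. Added here is the change in zero-point energy, the energy that a molecule's vibrations keep even at absolute zero. 5.7 kcal/mol in electronic energy, 7.0 kcal/mol with zero-point energy: a correction of +1.3 kcal/mol. In the 99 reactions counted for this class the median correction is +1.2 kcal/mol, four in five from +0.7 kcal/mol to +1.7 kcal/mol. For a further reaction of the class: its electronic barrier plus 1.2 kcal/mol, margin 0.5 kcal/mol: enough in at least four of five counted reactions. Here: 6.9 kcal/mol by the sum, 7.0 kcal/mol by the calculation: 0.1 kcal/mol apart, inside the margin.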